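`[CH2:9]=[NH+:6][CH2-:4].CC[C:5](C)=[CH2:8]`

Five reacting atoms form the ring in which the bonds change: C9, N6 and C4 from one partner, C5 and C8 from the other. The reaction as drawn is `[CH2:9]=[NH+:6][CH2-:4].CC[C:5](C)=[CH2:8]>>CC[C@:5]1(C)[CH2:4][NH:6][CH2:9][CH2:8]1`.

As drawn, from left to right, this step is a 1,3-dipolar cycloaddition of an azomethine ylide to an alkene.

Begin with the partner of three atoms. N6 stands in its middle, with one hydrogen and a formal positive charge. It has a double bond to C9, a methylene carbon, and a single bond to C4, a methylene carbon with a formal negative charge. The other partner is an alkene, with a double bond between C8, a methylene end, and C5, which bears a methyl group and an ethyl group.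

The product is a saturated five-membered ring with one nitrogen, and both formal charges are gone. In it, C4 stands between N6 and C5, and C9 between N6 and C8. C5 keeps its methyl and ethyl groups. Two bonds form, C9-C8 and C4-C5. C9-N6 drops to a single bond, and C8-C5 drops to a single bond. The methyl group on C5 is the reference group for the shape of the transition state, which is endo.

Energies and bond orders come next. The level is B3LYP-D3(BJ)/def2-SVP in the gas phase, the energies are given in electronic energy and a barrier is counted from the complex of the two partners, unless something else is named. The bond orders are of Wiberg's kind, in the IAO basis and the charges are IAO charges.

How far is C9 from C8, and C4 from C5, along the path? 25% of the way along the stretch of the path in which the bonds change, the electronic energy at B3LYP-D3(BJ)/def2-SVP in the gas phase lies 3.5 kcal/mol above the complex of the two partners; C9-C8 measures 2.70 Å (bond order 0.12), C4-C5 measures 2.68 Å (0.12).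

Where does the transition state lie? The transition state lies at 41% of the stretch of the path in which the bonds change. This saddle point makes for a 4.7 kcal/mol barrier at B3LYP-D3(BJ)/def2-SVP in the gas phase, in electronic energy, above the complex of the two partners. The second figure for the same crossing is a 6.5 kcal/mol barrier at ωB97M-V/def2-TZVP//B3LYP-D3(BJ)/def2-SVP in the gas phase, in electronic energy, above the complex of the two partners.

How far have the bond changes come at the transition state? Judged by how far the bond changes have come at the transition state, 25% on average (under 40% early, over 60% late), the transition state is early; the per cent of the stretch says where it lies on the way, which is another measure.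

Do C9-C8 and C4-C5 change together or one after the other? Along the path C9-C8 and C4-C5 change together.

At which place in the stretch does each new bond reach its midpoint of change? C9-C8 is half changed at 57% of the stretch of the path in which the bonds change, and C4-C5 is half changed at 59% of that stretch.

Where do C9 and C8, and C4 and C5, stand toward the close of the stretch? 97% of the way along the stretch of the path in which the bonds change, the electronic energy at B3LYP-D3(BJ)/def2-SVP in the gas phase lies 45.3 kcal/mol below the complex of the two partners; C9-C8 measures 1.73 Å (bond order 0.93), C4-C5 measures 1.75 Å (0.89).

The point at 97% of that stretch is not the path's end: its energy stands 14.2 kcal/mol above the minimum at the product end of the path. The step has a -59.5 kcal/mol reaction energy at B3LYP-D3(BJ)/def2-SVP in the gas phase, in electronic energy, between the minima at the two ends of the path.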